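The question is which bonds change in the step `C[CH2:2][NH:1][C:3](C)(C)[CH3:6]>>C/[CH:2]=[NH+:1]\[C-:3](C)C.[CH4:6]` and how its barrier stands among the steps of its class. The reactant `C[CH2:2][NH:1][C:3](C)(C)[CH3:6]` is a secondary amine. N1 carries one hydrogen and two carbon groups: an ethyl group, joined through C2, and a tert-butyl group, joined through C3. C2 is a methylene carbon; it bears the methyl group of the ethyl chain and two hydrogens, one of which is H2. C3 is a quaternary carbon; it bears three methyl groups, and the one that reacts is C6. What is called its class here: steps of two public data sets, computed anew, whose bonds form, break and change in order between the same elements and in the same pattern as this one's.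

A single molecule stands on the left of the arrow and two stand on the right. Two bonds break, C2-H2 and C3-C6, and one bond forms, C6-H2. Each of the two carbons on N1 thus gives up one neighbour: C2 gives up H2, and C3 gives up the methyl carbon C6. These two departing partners join as methane, `[CH4:6]`. At the saddle point the reacting atoms form a ring of five atoms: C2, H2, C6, C3 and N1. The hydrogen on N1, the methyl group on C2 and the two other methyl groups on C3 take no part in the bond changes as drawn.

The other product is `C/[CH:2]=[NH+:1]\[C-:3](C)C`. Its C2-N1 bond rises to a double bond, and C2 now bears one hydrogen and its methyl group. N1 now bears a formal positive charge. C3 bears a formal negative charge and has two methyl groups and N1 as its neighbours.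

Barriers from the minimum at the reactant end of the path, in electronic energy, in the gas phase, on geometries optimised at B3LYP-D3(BJ)/def2-SVP. At B3LYP/def2-SVP this step's barrier is 75.0 kcal/mol, at B3LYP-D3(BJ)/def2-SVP 74.9 kcal/mol: a move by -0.1 kcal/mol. In its class, 79 steps computed alike, the same change comes to -0.2 kcal/mol in the median and to between -0.6 kcal/mol and +0.7 kcal/mol in eight of ten: this step lies inside that span. A small median move, -0.2 kcal/mol: what counts on a next step of this class computed alike is the allowance, 0.9 kcal/mol around the barrier at B3LYP/def2-SVP with the median added: it held in eight of ten or more of these steps. On this step itself 75.0 kcal/mol with the median added gives 74.8 kcal/mol, 0.1 kcal/mol from the 74.9 kcal/mol at B3LYP-D3(BJ)/def2-SVP: within that allowance; without the median added the miss is 0.1 kcal/mol; this step is one of the 79 steps counted. On the same geometries the more reliable ωB97M-V/def2-TZVP gives this step a barrier of 83.9 kcal/mol.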